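Study notes on one step, starting at the reactant end: as drawn, two separate molecules with no bond between them. The whole step: `CC(C)/[CH:8]=[N+:2](/C)[CH2-:7].Br[C:5]#[CH:9]>>CC(C)[C@@H:8]1[N:2](C)[CH2:7][CH:9]=[C:5]1Br`.

The step drawn here, read from left to right, is a 1,3-dipolar cycloaddition of an azomethine ylide to an alkyne.

The ylide is `[CH2-:7]/[N+:2](C)=[CH:8]\C(C)C`. N2 bears a formal plus charge and a methyl group, and it is double-bonded to C8. C8 bears one hydrogen and the isopropyl group. C7 is the methylene end: it is joined to N2 and bears a formal minus charge. The chain C8, N2, C7 is the part that reacts, at both of its outer atoms.

The alkyne is `[CH:9]#[C:5]Br`: two carbons joined by a triple bond, with the bromine on C5 and the hydrogen on C9.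

Now the other side of the arrow, `CC(C)[C@H:8]1[C:5](Br)=[CH:9][CH2:7][N:2]1C`. It holds a ring of five atoms: N2, C7, C9, C5 and C8. Two bonds form to close it, C8-C5 and C7-C9. C8 keeps its isopropyl group and is now a stereocentre, with the bromine-bearing C5 as its neighbour in the ring. C8-N2 drops to a single bond, and N2 is drawn neutral, with three single bonds. C5-C9, triple in the alkyne, stands as a double bond in the ring. The formal charges of the ylide are gone.

Now the path itself. For these notes, unless something else is named, an energy here is an electronic energy at B3LYP-D3(BJ)/def2-SVP in the gas phase and a barrier is counted from the complex of the two partners. And for the bonds, the bond orders are of Wiberg's kind, in the IAO basis and the charges are IAO charges.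

The atoms to watch at the opening point are C8 and C5 on one side, C7 and C9 on the other. At 1% of the stretch of the path in which the bonds change, the electronic energy at B3LYP-D3(BJ)/def2-SVP in the gas phase is 1.5 kcal/mol above the complex of the two partners, with C8-C5 at 2.84 Å (bond order 0.07), C7-C9 at 2.86 Å (0.08).

Where does the transition state lie? The transition state lies at 18% of the stretch of the path in which the bonds change.

How far have the bond changes come at the transition state? Judged by how far the bond changes have come at the transition state, 14% on average (under 40% early, over 60% late), the transition state is early; the per cent of the stretch says where it lies on the way, which is another measure.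

The path runs in two stages through a single transition state, with no minimum between them.

How high is the transition state? The climb comes out as a barrier of 2.4 kcal/mol in electronic energy above the complex of the two partners at B3LYP-D3(BJ)/def2-SVP in the gas phase. Beside it stands a barrier of 4.0 kcal/mol in electronic energy above the complex of the two partners at ωB97M-V/def2-TZVP//B3LYP-D3(BJ)/def2-SVP in the gas phase.

Back to C8-C5 and C7-C9, the two bonds that close the ring. At 49% of the stretch of the path in which the bonds change, the electronic energy at B3LYP-D3(BJ)/def2-SVP in the gas phase is 7.7 kcal/mol below the complex of the two partners, with C8-C5 at 2.18 Å (bond order 0.52), C7-C9 at 2.32 Å (0.49).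

The point at 49% of that stretch is not the path's end: its energy stands 76.3 kcal/mol above the minimum at the product end of the path. The calculation gives a reaction energy of -84.0 kcal/mol in electronic energy between the minima at the two ends of the path at B3LYP-D3(BJ)/def2-SVP in the gas phase.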